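How far, and which way, do I correct the reaction energy of this step, and what margin do I keep on a further one?

Let us take the drawing first: `[cH:11]1[cH:3][n:1][n:5][cH:9][n:7]1.NC(=O)[CH:8]=[CH2:2]>>NC(=O)[C@@H:8]1[C@H:9]2[N:5]=[N:1][C@H:3]([CH:11]=[N:7]2)[CH2:2]1`. The amide group sits on C8 of acrylamide, `[CH2:2]=[CH:8]C(N)=O`, and C2, at the other end of its double bond, is a bare methylene end. The other molecule, `[cH:11]1[cH:3][n:1][n:5][cH:9][n:7]1`, is a triazine, a six-membered ring with three nitrogen atoms. Its reacting atoms, C3 and C9, each carry one hydrogen and no substituent.

As drawn, from left to right, this step is a Diels-Alder reaction of an azine with an alkene or allene.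

Two bonds form: C3-C2 joins the methylene end to the ring, and C9-C8 joins the amide-bearing carbon to it. No drawn bond breaks. C2-C8 drops to a single bond. In the ring, C3-N1, N5-C9, C11-C3 and C9-N7 drop to single bonds. N1-N5 rises to a double bond. C11-N7 rises to a double bond. The product, `NC(=O)[C@H:8]1[CH2:2][C@H:3]2[CH:11]=[N:7][C@@H:9]1[N:5]=[N:1]2`, is one bicyclic molecule with C3 and C9 as its bridgeheads, and three two-atom bridges join them: N1 with N5, C11 with N7, and C2 with C8. In this product, C3, C8 and C9 are stereocentres.

Each reaction energy is the difference between the separate, relaxed molecules of the two sides: what the product side has, less what the reactant side has; in this class two molecules become one; energies, geometries and harmonic frequencies alike come from B3LYP-D3(BJ)/def2-SVP, gas phase. This step has an electronic reaction energy of -16.6 kcal/mol; with zero-point energy it stands at -12.0 kcal/mol: a correction of +4.6 kcal/mol. Every vibration keeps some energy even at absolute zero, its zero-point energy; one molecule made from two has more vibrations than the two had together. Class aside, over 22,029 computed steps in which two molecules become one, none larger than 28 non-hydrogen atoms, the corrections have their median at +4.5 kcal/mol; +3.4 kcal/mol to +5.6 kcal/mol holds four in five; where no class is known, add 4.5 kcal/mol to the electronic reaction energy and keep a margin of 1.1 kcal/mol. That count is mostly of cycloadditions, though, and a whole class of any kind can lie outside its margin. Within the class, over 586 counted steps, the correction has its median at +4.1 kcal/mol; +3.6 kcal/mol to +4.6 kcal/mol holds four of five; this step's own correction lies at the upper end of that range. The reaction energy with zero-point energy of a further step of this class is estimated by its electronic reaction energy plus 4.1 kcal/mol, the margin being 0.5 kcal/mol (how far that range reaches from its median); such a margin covers the correction alone and says nothing of how accurate either reaction energy is. Here the rule by the count of molecules yields -12.1 kcal/mol and the calculation -12.0 kcal/mol: a gap of 0.1 kcal/mol, inside that rule's margin of 1.1 kcal/mol. The class's rule on this step: -16.6 kcal/mol plus 4.1 kcal/mol gives -12.5 kcal/mol, 0.5 kcal/mol from the computed -12.0 kcal/mol, inside the class's margin of 0.5 kcal/mol; here the coarser rule comes nearer.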